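Which bonds have to be made and broken in `[CH:1]#[N+:4][NH-:9].CO/[CH:5]=[CH:3]\C>>CO[C@H:5]1[NH:9][N:4]=[CH:1][C@H:3]1C`?

As drawn, from left to right, this step is a 1,3-dipolar cycloaddition of a nitrile imine to an alkene.

Two bonds have to be made: C1-C3 and N9-C5. No bond breaks outright: C3-C5, the double bond of the alkene, drops to a single bond, and C1-N4, a triple bond on the left, is drawn as a double bond on the right. The left side holds two molecules. One is a chain of three atoms: C1, bearing one hydrogen, then N4 with a formal positive charge, then N9, bearing one hydrogen and a formal negative charge. The other is an alkene whose C5 carries a methoxy group and whose C3 carries a methyl group, the two groups drawn cis across the double bond. The right side is one molecule with no formal charges. It is a five-membered ring running C5, N9, N4, C1, C3, and C3 and C5 are drawn as stereocentres.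

Reaction energies are differences between the separate, relaxed molecules of the two sides; all energies are electronic energies in the gas phase; the geometries come from B3LYP-D3(BJ)/def2-SVP and stay the same at both levels. From M06-2X/def2-TZVP to ωB97M-V/def2-TZVP this step's reaction energy goes from -66.4 kcal/mol to -69.9 kcal/mol; that is a shift of -3.5 kcal/mol. Within the class, over 323 counted steps, the median shift is -3.4 kcal/mol, with eight of ten between -4.1 kcal/mol and -2.9 kcal/mol; this step is among those counted and lies inside that span. For a further step of this class, the class's rule gives that step's reaction energy at ωB97M-V/def2-TZVP as the one at M06-2X/def2-TZVP less 3.4 kcal/mol; 0.7 kcal/mol is the margin (how far that span reaches from its median); the margin tells how well the one level can stand in for the other in this class, not how accurate either is. This step by the rule: -66.4 kcal/mol less 3.4 kcal/mol comes to -69.8 kcal/mol; the calculation at ωB97M-V/def2-TZVP has -69.9 kcal/mol; the two values lie 0.1 kcal/mol apart, inside the margin.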